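`COc1ccc([C:3](=O)[O:9]/[C:7](C)=[N:5]/C)cc1`

Notes on the series, bonds first. N5-C3 has to form and O9-C3 has to break; C7-O9 rises to a double bond and C7-N5 drops to a single bond. Here is one member written out with its labels: `COc1ccc([C:3](=O)[O:9]/[C:7](C)=[N:5]/C)cc1>>COc1ccc([C:3](=O)[N:5](C)[C:7](C)=[O:9])cc1`. Both O9 and N5 sit on C7. C3 crosses from one neighbour of C7 to the other, taking its carbonyl oxygen and its group along. In the reactant O9 links C3 to C7, and N5 carries a methyl group and a double bond to C7. In the product, `COc1ccc([C:3](=O)[N:5](C)[C:7](C)=[O:9])cc1` in this case, N5 is bonded to three carbons, namely C3, C7 and the methyl carbon, and O9 is the carbonyl oxygen of C7. C7 keeps its own methyl group throughout.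

All of that is shared by every member. What differs is the group on C3, which sits directly on the atom that swaps partners. Six groups to keep apart: 4-methoxyphenyl, cyclopropyl, tert-butyl, 4-nitrophenyl, 3-chlorophenyl, isobutyl. Note to self: read each one by the atom that touches C3. Three of them put a benzene ring carbon there: the 4-methoxyphenyl member above, the 4-nitrophenyl member, `C/[N:5]=[C:7](\C)[O:9][C:3](=O)c1ccc([N+](=O)[O-])cc1`, and the 3-chlorophenyl member, `C/[N:5]=[C:7](\C)[O:9][C:3](=O)c1cccc(Cl)c1`. The methoxy and nitro groups stand para to the ring carbon that carries C3, and the chlorine stands meta to it. The other three put a saturated carbon on C3. In the tert-butyl member, `C/N=C(\C)OC(=O)C(C)(C)C`, that carbon carries three methyl groups. In the cyclopropyl member, `C/N=C(\C)OC(=O)C1CC1`, it belongs to a three-membered ring. In the isobutyl member, `C/N=C(\C)OC(=O)CC(C)C`, it is a methylene, and the branch sits one carbon out.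

Open questions for these six: how high is the barrier for each group, which other quantity changes along with it, and what does the transition state look like from member to member?

Energies now. What follows is electronic energy at ωB97M-V/def2-TZVP on geometries from B3LYP-D3(BJ)/def2-SVP in the gas phase wherever nothing else is named, with each barrier counted from the reactant at its lowest located minimum. How high is the climb across the series? The lowest barrier in electronic energy above the reactant at its lowest located minimum at ωB97M-V/def2-TZVP//B3LYP-D3(BJ)/def2-SVP in the gas phase in the series is 19.2 kcal/mol, for the tert-butyl member. The highest barrier in electronic energy above the reactant at its lowest located minimum at ωB97M-V/def2-TZVP//B3LYP-D3(BJ)/def2-SVP in the gas phase in the series is 23.0 kcal/mol, for the 4-methoxyphenyl member. Back to the benzene rings: the barrier in electronic energy above the reactant at its lowest located minimum at ωB97M-V/def2-TZVP//B3LYP-D3(BJ)/def2-SVP in the gas phase for the 4-nitrophenyl member, 21.0 kcal/mol, and that for the 3-chlorophenyl member, 21.6 kcal/mol, are about the same. Two saturated groups are left. The calculation gives a 20.8 kcal/mol barrier in electronic energy above the reactant at its lowest located minimum at ωB97M-V/def2-TZVP//B3LYP-D3(BJ)/def2-SVP in the gas phase for the cyclopropyl member. Beside it stands a 20.3 kcal/mol barrier in electronic energy above the reactant at its lowest located minimum at ωB97M-V/def2-TZVP//B3LYP-D3(BJ)/def2-SVP in the gas phase for the isobutyl member. The whole series spans a range of 3.8 kcal/mol between the lowest and the highest value of the barrier in electronic energy above the reactant at its lowest located minimum at ωB97M-V/def2-TZVP//B3LYP-D3(BJ)/def2-SVP in the gas phase in the series.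

Which other quantity changes along with the barrier? Start with the reaction energy, one quantity at a time. In rising order of the reaction energy in electronic energy between the separate, relaxed molecules of the two sides at ωB97M-V/def2-TZVP//B3LYP-D3(BJ)/def2-SVP in the gas phase: the cyclopropyl member, -15.9 kcal/mol, and the isobutyl member, -15.9 kcal/mol, about the same; the 4-methoxyphenyl member, -14.4 kcal/mol, and the 3-chlorophenyl member, -14.3 kcal/mol, about the same; the 4-nitrophenyl member, -12.7 kcal/mol; the tert-butyl member, -9.8 kcal/mol. Does the reaction energy go along with the barrier here?

Among the six members, in six of the nine pairs that differ in both, the lower barrier in electronic energy above the reactant at its lowest located minimum at ωB97M-V/def2-TZVP//B3LYP-D3(BJ)/def2-SVP in the gas phase goes with the higher reaction energy between the separate, relaxed molecules of the two sides, in the other three with the lower: the two do not go one way together; in one further pair the barrier differs though the reaction energy does not.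

Next, the distances at the transition state. The optimised structures have 1.89 Å for N5-C3 and 1.77 Å for O9-C3 at the transition state of the 4-methoxyphenyl member, 1.88 Å for N5-C3 and 1.73 Å for O9-C3 at the transition state of the cyclopropyl member and 1.90 Å for N5-C3 and 1.75 Å for O9-C3 at the transition state of the tert-butyl member. The other three have 1.83 Å for N5-C3 and 1.71 Å for O9-C3 at the transition state of the 4-nitrophenyl member, 1.85 Å for N5-C3 and 1.73 Å for O9-C3 at the transition state of the 3-chlorophenyl member and 1.90 Å for N5-C3 and 1.76 Å for O9-C3 at the transition state of the isobutyl member. Does the N5-C3 distance go along with the barrier here?

Among the six members, in three of the five pairs that differ in both, the lower barrier in electronic energy above the reactant at its lowest located minimum at ωB97M-V/def2-TZVP//B3LYP-D3(BJ)/def2-SVP in the gas phase goes with the longer N5-C3 distance at the transition state, in the other two with the shorter: the two do not go one way together; in five further pairs the barrier differs though that distance does not.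

A third quantity next. By bond order is meant the Wiberg bond order in the IAO basis, at B3LYP-D3(BJ)/def2-SVP. How far have the two bonds come on the way from reactant to product? The transition state is central in all six members. Take two of the saturated groups: the two forming and breaking bonds have made 43% of their change in bond order on average at the transition state of the tert-butyl member, while the two forming and breaking bonds have made 45% of their change in bond order on average at the transition state of the isobutyl member. Turning to a benzene ring, the two forming and breaking bonds have made 44% of their change in bond order on average at the transition state of the 4-nitrophenyl member. And how evenly do N5-C3 and O9-C3 change? The calculation assigns a synchronicity of 0.92 at the transition state of the 4-methoxyphenyl member, a synchronicity of 0.91 at the transition state of the cyclopropyl member and a synchronicity of 0.93 at the transition state of the tert-butyl member. The remaining members carry a synchronicity of 0.98 at the transition state of the 4-nitrophenyl member, a synchronicity of 0.97 at the transition state of the 3-chlorophenyl member and a synchronicity of 0.87 at the transition state of the isobutyl member. Two of the benzene ring members get a note of their own. O9-C3 and N5-C3 are about equally far along at the transition state of the 4-nitrophenyl member, and at the transition state of the 3-chlorophenyl member, O9-C3 and N5-C3 are about equally far along.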